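`C[C:6](C)=[N+:5]([O-:9])[CH:1]=O`

C1-O9 has to be made and C1-N5 has to be broken in `C[C:6](C)=[N+:5]([O-:9])[CH:1]=O>>C[C:6](C)=[N:5][O:9][CH:1]=O`: what do the structures say of this step, and what is its barrier? What changes in this step is this: a carbon-oxygen bond forms and a carbon-nitrogen bond breaks; the class of this step holds steps that start from one molecule, taken from a public data set and computed anew, that share one pattern of such changes with it. The sorting looks at the changing bonds and at which of them share an atom, at nothing beyond in the molecule; the members hold up to 10 non-hydrogen atoms.

The reactant is an open-chain nitrone, a single neutral molecule with two formal charges on neighbouring atoms. N5 carries the positive charge and has three neighbours: C6 through a double bond, O9 through a single bond and C1 through a single bond. O9 is bonded to N5 alone and carries the negative charge. C6 is the carbon of the former acetone skeleton, with two methyl groups on it and no hydrogen. C1 is the carbon of a formyl group: it bears one hydrogen and a doubly bonded oxygen, and its remaining bond goes to N5. C1 and O9 are thus both attached to N5 in the reactant, one atom apart, and the formyl group has to change its place from the nitrogen to the oxygen next to it. C1-N5 breaks and C1-O9 forms in the same step, with C1 as the atom common to both bonds. The new bond makes the product a formate ester on the oxygen of an oxime. O9 now bears N5 and C1, N5 bears C6 and O9, and both atoms are formally uncharged. Reactant and product are isomers, each with seven non-hydrogen atoms.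

In this class one molecule passes through the saddle point; its barriers here are measured from the minimum at the reactant end of the path, at B3LYP-D3(BJ)/def2-SVP, on that level's own geometries and harmonic frequencies, the gas ideal at 1 atm, 298.15 K. A free energy of activation holds more than the electronic barrier: the changes in zero-point energy and thermal enthalpy, and the entropy change times minus the temperature. This step's barrier is 20.5 kcal/mol in electronic energy and 19.6 kcal/mol in free energy: a correction of -0.9 kcal/mol. Counted over 137 of the class's steps, the correction has a median of -2.3 kcal/mol; the middle four fifths reach from -3.4 kcal/mol to -0.6 kcal/mol; the step told here lies inside that range. With 2.3 kcal/mol taken off, the electronic barrier met the barrier in free energy within 1.7 kcal/mol in at least four of five counted steps; the same serves for a further step of the class. Tried on this step: 20.5 kcal/mol with 2.3 kcal/mol taken off comes to 18.2 kcal/mol; the calculation gives 19.6 kcal/mol: 1.4 kcal/mol off, inside the margin.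

How often such an estimate holds was counted on some computed cases of the class; for further cases it may hold less often.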